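What is the barrier of the step `C[C:1](C)=[S+:2][O-:7].C[C:3]#[C:6]c1cccnc1>>C[C:1]1(C)[S:2][O:7][C:3](C)=[C:6]1c1cccnc1` in two kinds of calculation, and what is to be allowed for on a next step of its class? Two methyl groups sit on C1, which is double-bonded to S2; S2 carries a formal positive charge and bears O7, which carries a formal negative charge. In the other reactant, C3 and C6 are the two ends of a carbon-carbon triple bond: C3 bears a methyl group, and C6 bears a pyridine ring, attached through a ring carbon with one further ring carbon between it and the ring nitrogen. The step drawn here, read from left to right, is a 1,3-dipolar cycloaddition of a sulfine (a thiocarbonyl oxide) to an alkyne. Two bonds form: C1-C6 joins the two carbons, and O7-C3 joins the oxygen to the methyl-bearing alkyne carbon. C1-S2 drops to a single bond, and C6-C3 stands as a double bond in the product. The new ring has five members, C1, S2, O7, C3 and C6, and S2 and O7 bear no formal charge in it. Electronic energies in the gas phase, barriers from the complex of the two partners; both levels on geometries from B3LYP-D3(BJ)/def2-SVP. At B3LYP/def2-SVP this step's barrier is 25.8 kcal/mol, at B3LYP-D3(BJ)/def2-SVP 23.7 kcal/mol: a move by -2.1 kcal/mol. Of its class 50 steps are computed alike: for them that move has a median of -2.9 kcal/mol, and eight of ten lie between -4.0 kcal/mol and -1.4 kcal/mol: this step lies inside that span. What to allow for on a next step of this class computed alike: 1.5 kcal/mol around the barrier at B3LYP/def2-SVP with the class's median added, as in eight of ten or more of these steps. Taken as it is, this step's barrier at B3LYP/def2-SVP misses the one at B3LYP-D3(BJ)/def2-SVP by 2.1 kcal/mol; the sum with the median, 22.9 kcal/mol, is 0.8 kcal/mol off, within the allowance. This step is one of the 50 steps counted.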